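Question: how high is the barrier of the reaction below, and where along its path does the transition state lie?

At the reactant end of the path every bond stands as drawn on the left of `C/[N:7]=[N+:1](\C)[N-:5]c1cc(F)cc(F)c1.Cl[C:9]#[CH:6]>>C[N:7]1[N:1](C)[N:5](c2cc(F)cc(F)c2)[C:9](Cl)=[CH:6]1`. One molecule, `C/[N:7]=[N+:1](\C)[N-:5]c1cc(F)cc(F)c1`, holds a chain of three nitrogen atoms, N7, N1 and N5. N7 carries a methyl group and is double bonded to N1. N1 carries the other methyl group and the formal positive charge. N5 carries the formal negative charge and a phenyl ring with two fluorine atoms. The other molecule, `Cl[C:9]#[CH:6]`, is an alkyne: C9 carries the chlorine atom, C6 carries the hydrogen atom, and the two are joined by a triple bond.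

On the right the drawing shows a five-membered ring. It runs N7, N1, N5, C9, C6 and back to N7. Two bonds form, N7-C6 and N5-C9. N7-N1 drops to a single bond. C6-C9, a triple bond on the left, is drawn as a double bond on the right. N1 and N5 carry no formal charge on the right. Both methyl groups stay on N7 and N1, the chlorine atom on C9, and the fluorinated ring on N5.

As drawn, from left to right, this step is a 1,3-dipolar cycloaddition of an azimine to an alkyne.

The level is B3LYP-D3(BJ)/def2-SVP in the gas phase and the energies are given in electronic energy, unless something else is named; a barrier is counted from the complex of the two partners. By bond order is meant the Wiberg bond order in the IAO basis. Along the path the bonds change in one stage.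

The atoms to watch along the path are N7 with C6 and N5 with C9, the two pairs between which the new bonds form. 25% into the stretch of the path in which the bonds change, the electronic energy at B3LYP-D3(BJ)/def2-SVP in the gas phase stands at 16.0 kcal/mol above the complex of the two partners; N7-C6 is 2.18 Å long (bond order 0.23), N5-C9 is 2.45 Å long (0.14).

How high does the energy stand at the transition state? The calculation gives a 17.7 kcal/mol barrier in electronic energy above the complex of the two partners at B3LYP-D3(BJ)/def2-SVP in the gas phase. Beside it the calculation has a 20.2 kcal/mol barrier in electronic energy above the complex of the two partners at ωB97M-V/def2-TZVP//B3LYP-D3(BJ)/def2-SVP in the gas phase.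

Where does the transition state lie? The transition state lies at 36% of the stretch of the path in which the bonds change.

Is the transition state early or late? Judged by how far the bond changes have come, the transition state is early.

N7-C6 and N5-C9 are again the bonds to read. 98% into the stretch of the path in which the bonds change, the electronic energy at B3LYP-D3(BJ)/def2-SVP in the gas phase stands at 35.1 kcal/mol below the complex of the two partners; N7-C6 is 1.43 Å long (bond order 1.09), N5-C9 is 1.57 Å long (0.90). The point at 98% of that stretch is not the path's end: its energy stands 12.2 kcal/mol above the minimum at the product end of the path. This step has a reaction energy in electronic energy between the minima at the two ends of the path at B3LYP-D3(BJ)/def2-SVP in the gas phase that comes to -47.3 kcal/mol.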